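Every bond survives the step, and start and end share one drawing, which is where my answer to your question about these amides begins: `CS(=O)(c1cc(-c2sc3c(c(ncn3)[NH:8][C@@H]3[CH2:4][N:3]([C:7]([CH2:1][CH3:2])=[O:6])[CH2:5]C3)c2)ccc1)=O`, compound P, and `[c:11]1([C:9]([N:10]2[CH2:12]CN(C[CH2:14]2)C)=[O:13])[nH:16]c2cc(cc(Cl)c2[n:15]1)Cl`, compound Q. In each the step is a turn about the bond from carbon to nitrogen in a tertiary amide. At the moving part both have a carbonyl carbon joined to a ring nitrogen, and that nitrogen carries two ring methylene carbons: C4 and C5 on N3 in a pyrrolidine ring, C12 and C14 on N10 in a piperazine ring. What differs there is the group on the carbonyl carbon: the ethyl group C1-C2 on C7, and on C9 a chlorinated benzimidazole joined through C11. A neural network potential named OrbMol v2 gave geometries and energies. Look a little further out too: H8 sits on an amine nitrogen attached to the ring carbon bonded to C4, and H16 sits on a benzimidazole nitrogen bonded to C11, while the piperazine carries a methyl group on its far nitrogen. These molecules differ in more than the groups beside the axis. Begin with compound P, and watch which ring carbon stands beside the carbonyl oxygen. The side of O6 of compound P is held by C5 at the outset and by C4 at the finish. At the outset the torsion O6-C7-N3-C5 of compound P is about 0°, at the top 59°, at the finish about 180°. At the top C5 and C4 of compound P straddle the carbonyl plane and lean toward O6. Now read the axis and its nitrogen. C7-N3 of compound P reads 1.44 Å at the top, against 1.36 Å at the outset and 1.36 Å at the finish, and at the outset the angle sum at N3 of compound P is 360°, at the top about 330°, at the finish 360°. Keep an eye on the amine hydrogen as well. The contact H8···O6 of compound P goes from 4.6 Å at the outset to 2.2 Å at the top and to 4.9 Å at the finish. Then look past the axis, to the ethyl group. C1-C7 of compound P turns as well on the way: at the top the torsion C2-C1-C7-O6 of compound P comes to -117°; it is about -10° at the outset and about 85° at the finish. Counting starts at the first minimum, with gas-phase electronic energy. The step climbs to a saddle point 16.1 kcal/mol above the start for compound P. Each barrier comes from one starting conformer only. The end of compound P lies 2.3 kcal/mol above the start, which leaves 13.8 kcal/mol for the reverse step of compound P. The potential was trained to match ωB97M-V with def2-TZVPD. Now take compound Q through the same reading, atom by atom. C12 and C14 of compound Q trade places: C12 is on the side of O13 at the outset, C14 at the finish. The drawing makes C12 and C14 of compound Q equivalent: the two ends differ only in how the rest is folded. The torsion angle O13-C9-N10-C14 of compound Q reads 63° at the top, against about -175° at the outset and about 0° at the finish. At the top both groups on N10 of compound Q lean toward O13, one on each face of the carbonyl plane. Once again, the axis and its nitrogen come next. At the top C9-N10 of compound Q comes to 1.44 Å; it is 1.34 Å at the outset and 1.34 Å at the finish, and the total of the bond angles around N10 of compound Q reads about 335° at the top, against 360° at the outset and 360° at the finish. Follow the benzimidazole hydrogen in its turn. H16···O13 of compound Q goes from 2.3 Å at the outset to 3.9 Å at the top and to 2.3 Å at the finish. The neighbouring ring deserves a glance too. The group joined through C9-C11 of compound Q turns as well: at the top the departure from flat about C9-C11 of compound Q comes to about 0°; it is about 5° at the outset and about 5° at the finish. The end minus the start of compound Q comes to 0.0 kcal/mol, and the two count as level. Between those ends the path crosses a climb of 21.2 kcal/mol to the saddle point for compound Q. From compound P to compound Q the barrier goes up by 5.1 kcal/mol. Take both figures as readings along these particular paths. One saddle point was located in each molecule, and more may exist.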